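I start with what is drawn. The reactant is `C/[CH:1]=[CH:3]/[CH2:6][O:7]/[CH:8]=[CH:5]/C#N`. C1 carries a methyl group and is double-bonded to C3. C3 is joined to the methylene C6, and C6 hangs on O7. On the other side of O7 sits C8, double-bonded to C5, and C5 bears the cyano group. The product is `C[C@@H:1]([CH:3]=[CH2:6])[C@H:5](C#N)[CH:8]=[O:7]`. I trace the changes. C5-C1 forms. O7-C6 breaks. C8-O7 rises to a double bond, and C6-C3 rises to a double bond. C5-C8 drops to a single bond, and C3-C1 drops to a single bond. The reacting atoms make a ring of six atoms at the transition state, and its shape on this path is a boat.

How high is the climb? The forecaster reasoned that the cyano group on the bond-forming end of the vinyl part should ease the step slightly. It thought the methyl group would change next to nothing. The forecaster argued that the boat shape should cost extra over a chair, and that this penalty would push its estimate upward. For the reaction energy, the forecaster expected a clear release from making the carbonyl group. It reasoned that part of this release would be lost with the conjugation of the cyano group in the reactant, and that trading an internal alkene for a terminal one would take away a further part.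

Now I need an energy, and I fix the convention: what follows is electronic energy at ωB97M-V/def2-TZVP on geometries from B3LYP-D3(BJ)/def2-SVP in the gas phase wherever nothing else is named, with each barrier counted from the reactant at its lowest located minimum. For the saddle point I get a barrier of 34.7 kcal/mol in electronic energy above the reactant at its lowest located minimum at ωB97M-V/def2-TZVP//B3LYP-D3(BJ)/def2-SVP in the gas phase. On the height of the climb, the blind forecast of 31.0 kcal/mol for the barrier in electronic energy above the reactant at its lowest located minimum at ωB97M-V/def2-TZVP//B3LYP-D3(BJ)/def2-SVP in the gas phase came out 3.7 kcal/mol too low. Next I ask where the count begins. Counting from the end of the path itself yields a barrier of 34.7 kcal/mol in electronic energy above the minimum at the reactant end of the path at ωB97M-V/def2-TZVP//B3LYP-D3(BJ)/def2-SVP in the gas phase. Across the step as a whole, the computed result is a reaction energy in electronic energy between the separate, relaxed molecules of the two sides at ωB97M-V/def2-TZVP//B3LYP-D3(BJ)/def2-SVP in the gas phase that comes to -10.4 kcal/mol. The blind forecast of -15.0 kcal/mol for the reaction energy in electronic energy between the separate, relaxed molecules of the two sides at ωB97M-V/def2-TZVP//B3LYP-D3(BJ)/def2-SVP in the gas phase came out 4.6 kcal/mol too low. Then I change the level and keep the geometries: with the saddle point and the minima on both sides kept as optimised at B3LYP-D3(BJ)/def2-SVP, the barrier in electronic energy above the reactant at its lowest located minimum in the gas phase comes to 28.0 kcal/mol at B3LYP-D3(BJ)/def2-SVP, 27.1 kcal/mol at B3LYP-D3(BJ)/6-31G(d), 26.3 kcal/mol at B3LYP-D3(BJ)/def2-TZVP, 34.4 kcal/mol at ωB97X-D/def2-TZVP and 34.7 kcal/mol at ωB97M-V/def2-TZVP. I take the shifts one at a time. For the other small basis, in electronic energy in the gas phase, the change from B3LYP-D3(BJ)/def2-SVP to B3LYP-D3(BJ)/6-31G(d)//B3LYP-D3(BJ)/def2-SVP moves the barrier, counted from the reactant at its lowest located minimum, by 0.9 kcal/mol, which counts as about the same. With the same functional, in electronic energy in the gas phase, the change from B3LYP-D3(BJ)/def2-SVP to B3LYP-D3(BJ)/def2-TZVP//B3LYP-D3(BJ)/def2-SVP lowers the barrier, counted from the reactant at its lowest located minimum, by 1.7 kcal/mol. With another functional, in electronic energy in the gas phase, the change from B3LYP-D3(BJ)/def2-SVP to ωB97X-D/def2-TZVP//B3LYP-D3(BJ)/def2-SVP raises the barrier, counted from the reactant at its lowest located minimum, by 6.4 kcal/mol.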